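`CC1=CCC(C)(C)C[C@H]2[C@H]1CC[C:5]2=[O:2].[RuH:3]<-1<-2<-3<-4<-5<-6([N](S(c7ccc(C)cc7)(=O)=O)CC[NH2:1]1)<-[cH]1[cH]6[cH]5[cH]2[cH]4[cH]13`

We begin with the groups beside the metal: on Ru3 we see the hydride H3, and on the neighbouring N1 we see the hydrogen H1. Here is the step on our board: `CC1=CCC(C)(C)C[C@H]2[C@H]1CC[C:5]2=[O:2].[RuH:3]<-1<-2<-3<-4<-5<-6([N](S(c7ccc(C)cc7)(=O)=O)CC[NH2:1]1)<-[cH]1[cH]6[cH]5[cH]2[cH]4[cH]13>>CC1=CCC(C)(C)C[C@H]2[C@H]1CC[C@@H:5]2[OH:2].[Ru:3]1<-2<-3<-4<-5<-6(<-[cH]7[cH]6[cH]2[cH]3[cH]4[cH]75)[NH:1]CC[N]1S(c1ccc(C)cc1)(=O)=O`. At the start Ru3 carries benzene and a tosylated ethylenediamine. The partner is a ketone, with O2 on C5 in a carbon ring fused to a second ring that carries an alkene and a gem-dimethyl group. The step is a transfer of two hydrogens, one from ruthenium and one from nitrogen, to a carbonyl group. As drawn, C5-H3 and O2-H1 form, and Ru3-H3 and N1-H1 break. This is one step of the cycle, from a complex treated as already formed. The two drawn molecules make up a single complex at the start and at the end. The source of the energies and coordinates is OrbMol v2, a neural network potential. Let us now hear a forecast of this step.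

The forecaster had the structures, the type of step, the method and a remark on the start, and no number. The forecaster took H3 as the hydridic partner and H1 as the protic one, and it reasoned that the ketone docked through a hydrogen bond from H1 to O2, which left no cost of assembly in the barrier. It expected a concerted but uneven transfer through a cyclic array, with H3 reaching C5 first and H1 following late as O2 gathered negative charge. It judged that the sulfonyl group made H1 more acidic and steadied the amido nitrogen, while the benzene ring held the metal firmly and fed it electrons. It reasoned that the fused ring around C5 raised the barrier only a little and that the hydrogen bond did most of the work of stabilising the separating charge at the saddle point. For the overall energy it weighed the new carbon-hydrogen and oxygen-hydrogen bonds against the unsaturated metal left behind, and it judged the step about thermoneutral, slightly uphill. From that balance the forecaster expected a central saddle point for the hydride, with the metal-hydrogen bond stretched only modestly.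

Now we turn to the calculation. OrbMol v2 aims to copy ωB97M-V/def2-TZVPD; a small network trained at that level on similar steps corrected the electronic energies. Let us set the scale on the board. Gas-phase electronic energy is meant, measured from the starting form. The step has to cross an activation barrier of 16.7 kcal/mol. Just one starting arrangement and conformer of the partners was followed. The guess of 10.0 kcal/mol for the barrier proved 6.7 kcal/mol too low. The second minimum sits 6.0 kcal/mol above the first. On end minus start the forecaster offered 1.5 kcal/mol, which is 4.5 kcal/mol too low. The electronic energies contain no zero-point energy, and a hydrogen moves in this step.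

Next we read the geometry, starting with H3. The hydride still bridges metal and carbon at the transition state, nearer to carbon, while the proton is on the move. C5-H3 is 1.22 Å at the top of the barrier, and Ru3-H3 is 1.83 Å at the top of the barrier. For C5-H3 at the saddle point the forecast came to 1.50 Å, 0.28 Å too long. For Ru3-H3 at the saddle point the guess stood at 1.73 Å, 0.10 Å too short. Then we follow H1. At the top of the barrier O2-H1 comes to 1.33 Å, and N1-H1 is 1.19 Å at the top of the barrier. We finish with the heavy atoms and the angles. O2-C5 comes to 1.33 Å at the top of the barrier, and at the top of the barrier Ru3-N1 comes to 2.09 Å. The angle N1-H1-O2 is 164° at the top of the barrier, and the angle Ru3-H3-C5 measures 145° at the top of the barrier. No bond lengths are given for the start and the end, as too few were checked. The path runs through to the alcohol, and it is less sure that no ion pair, with the hydride alone moved, lies on the way behind a saddle point of its own.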